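`CC(=O)[C:1]1=[CH:7][C@:3]2(C(F)(F)F)[C:9](=O)[O:4][C@H:10]1[CH:2]=[CH:6]2`

The bridgehead C3 of the bicyclic lactone in `CC(=O)[C:1]1=[CH:7][C@:3]2(C(F)(F)F)[C:9](=O)[O:4][C@H:10]1[CH:2]=[CH:6]2>>O=[C:9]=[O:4].CC(=O)[c:1]1[cH:10][cH:2][cH:6][c:3](C(F)(F)F)[cH:7]1` carries the trifluoromethyl group and the lactone carbonyl carbon C9. The other bridgehead, C10, carries one hydrogen and the ring oxygen O4, and its neighbour C1 carries the acetyl group. C9 and O4 make up the two-atom bridge between C3 and C10. Double bonds join C1 to C7 and C2 to C6. The bonds that break are C3-C9 and C10-O4, and the bridge leaves as carbon dioxide. The remaining carbocycle has six ring atoms and ends as a benzene ring.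

The step drawn here, read from left to right, is a retro-Diels-Alder loss of carbon dioxide from the bicyclic adduct of a 2-pyrone and an alkyne.

The forecaster reasoned that the ring would already be partly aromatic at the saddle point. It concluded that this should ease the climb. The forecaster also reasoned that three gains should stack: the new aromatic ring, the opened bicyclic lactone and the very stable carbon dioxide. A strongly exothermic step was expected from these gains.

How high is the saddle point? For the numbers, barriers are counted from the reactant at its lowest located minimum; unless something else is named they are given in electronic energy, in the gas phase, at ωB97M-V/def2-TZVP//B3LYP-D3(BJ)/def2-SVP. The calculation finds a barrier in electronic energy above the reactant at its lowest located minimum at ωB97M-V/def2-TZVP//B3LYP-D3(BJ)/def2-SVP in the gas phase that comes to 19.3 kcal/mol. The blind forecast of 25.0 kcal/mol for the barrier in electronic energy above the reactant at its lowest located minimum at ωB97M-V/def2-TZVP//B3LYP-D3(BJ)/def2-SVP in the gas phase was 5.7 kcal/mol too high.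

The kinds of energy can now be taken in turn. Zero-point energy comes first, and going from electronic energy to electronic energy with zero-point energy at B3LYP-D3(BJ)/def2-SVP in the gas phase lowers the barrier, counted from the reactant at its lowest located minimum, by 1.7 kcal/mol. The corrected climb stands as a barrier in electronic energy with zero-point energy above the reactant at its lowest located minimum at ωB97M-V/def2-TZVP//B3LYP-D3(BJ)/def2-SVP in the gas phase that comes to 17.6 kcal/mol. For the next kind, going from electronic energy to enthalpy at B3LYP-D3(BJ)/def2-SVP in the gas phase lowers the barrier, counted from the reactant at its lowest located minimum, by 1.5 kcal/mol. The enthalpy count brings a barrier in enthalpy above the reactant at its lowest located minimum at ωB97M-V/def2-TZVP//B3LYP-D3(BJ)/def2-SVP in the gas phase that comes to 17.8 kcal/mol. Free energy follows, and going from electronic energy to free energy (harmonic, 1 atm) at B3LYP-D3(BJ)/def2-SVP in the gas phase lowers the barrier, counted from the reactant at its lowest located minimum, by 1.9 kcal/mol. The saddle point then stands at a barrier in free energy (harmonic, 1 atm) above the reactant at its lowest located minimum at ωB97M-V/def2-TZVP//B3LYP-D3(BJ)/def2-SVP in the gas phase that comes to 17.4 kcal/mol. With the low modes treated separately, the count brings a barrier in free energy (low modes after Grimme, 1 atm) above the reactant at its lowest located minimum at ωB97M-V/def2-TZVP//B3LYP-D3(BJ)/def2-SVP in the gas phase that comes to 17.4 kcal/mol.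

The standard state of a free energy for a dissolved substance is the fixed reference concentration at which its molecules are counted. On that footing the harmonic count brings a barrier in free energy (harmonic, 1 M) above the reactant at its lowest located minimum at ωB97M-V/def2-TZVP//B3LYP-D3(BJ)/def2-SVP in the gas phase that comes to 17.4 kcal/mol. The treatment of low modes on the same footing brings a barrier in free energy (low modes after Grimme, 1 M) above the reactant at its lowest located minimum at ωB97M-V/def2-TZVP//B3LYP-D3(BJ)/def2-SVP in the gas phase that comes to 17.4 kcal/mol.

The count also has a second starting point. From there the climb appears as a barrier in electronic energy above the minimum at the reactant end of the path at ωB97M-V/def2-TZVP//B3LYP-D3(BJ)/def2-SVP in the gas phase that comes to 19.3 kcal/mol.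

The step then leads to its products. The path ends with a reaction energy of -48.3 kcal/mol in electronic energy between the minima at the two ends of the path at ωB97M-V/def2-TZVP//B3LYP-D3(BJ)/def2-SVP in the gas phase. Next comes a reaction energy of -53.9 kcal/mol in electronic energy between the minima at the two ends of the path at B3LYP-D3(BJ)/def2-SVP in the gas phase. The step also has a reaction energy of -44.9 kcal/mol in electronic energy between the separate, relaxed molecules of the two sides at ωB97M-V/def2-TZVP//B3LYP-D3(BJ)/def2-SVP in the gas phase. The blind forecast of -55.0 kcal/mol for the reaction energy in electronic energy between the separate, relaxed molecules of the two sides at ωB97M-V/def2-TZVP//B3LYP-D3(BJ)/def2-SVP in the gas phase was 10.1 kcal/mol too low.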